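`C[N:1]([C:2](N)=O)/[CH:5]=[N:7]/O`

How far apart do the two barriers of one saddle point lie for this step, and what margin do I keep on a further step of its class?

The ring of atoms in which the bonds change is made of N1, C2, N7 and C5, four reacting atoms at the saddle point of `C[N:1]([C:2](N)=O)/[CH:5]=[N:7]/O>>C/[N:1]=[CH:5]/[N:7](O)[C:2](N)=O`. A class here gathers steps in which the same bonds change; in this step a carbon-nitrogen bond forms, a carbon-nitrogen bond breaks, a carbon-nitrogen single bond becomes a double bond and a carbon-nitrogen double bond becomes a single bond; its fellow members are steps that start from one molecule, from a public data set, recomputed here. Membership goes by the changing bonds and by which of them share an atom, not by what else the molecule bears; the largest member has 9 non-hydrogen atoms.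

Let us read the reactant from its drawing. It is a neutral open-chain molecule, and the product is a neutral isomer of it. N1 carries three groups: a methyl group, the carbon C2, and the carbon C5. C2 is the carbon of a carbamoyl group, with a doubly bonded oxygen and an amino group. C5 carries one hydrogen and a double bond to N7, and N7 bears a hydroxyl group. N1 and N7 are joined through C5, and the drawing has no bond between C2 and N7. Four bonds change in this step. C2-N7 forms, and N1-C2 breaks. N1-C5 rises to a double bond, and C5-N7 drops to a single bond. What is new in the product is the carbamoyl group on N7, which now bears that group, its hydroxyl group and a single bond to C5, while N1 now bears the methyl group and a double bond to C5.

The two barriers told here count from the minimum at the reactant end of the path; in this class one molecule passes through the saddle point; all at B3LYP-D3(BJ)/def2-SVP, geometries and harmonic frequencies too, as an ideal gas at 298.15 K and 1 atm. Three terms lead from the electronic barrier to the free energy of activation: zero-point energy, thermal enthalpy, and minus the temperature times the entropy, each as a change. A correction of -1.3 kcal/mol leads from this step's barrier of 53.8 kcal/mol in electronic energy to 52.5 kcal/mol in free energy. Counted over 76 of the class's steps, the correction has a median of -1.8 kcal/mol; the middle four fifths reach from -3.2 kcal/mol to -0.7 kcal/mol; the step told here lies inside that range. With 1.8 kcal/mol taken off, the electronic barrier met the barrier in free energy within 1.4 kcal/mol in at least four of five counted steps; the same serves for a further step of the class. Here: 52.0 kcal/mol with the median correction, 52.5 kcal/mol by the calculation: 0.5 kcal/mol apart, inside the margin.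

How often such an estimate holds was counted on some computed cases of the class; for further cases it may hold less often.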